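`CCOC(=O)[C:3]1=[C:4](c2ccccc2)[O:5][C:10](=[O:2])[C:1]1=[O:6]>>CCOC(=O)[C:3]([C:4](c1ccccc1)=[O:5])=[C:1]=[O:6].[C-:10]#[O+:2]`

`c1ccc([C:4]2=[C:3](C3CCC3)[C:1](=[O:6])[C:10](=[O:2])[O:5]2)cc1>>[O+:2]#[C-:10].c1ccc([C:4](=[O:5])[C:3](C2CCC2)=[C:1]=[O:6])cc1`

As drawn, from left to right, either reaction is a loss of carbon monoxide from a furan-2,3-dione to an alpha-oxoketene.

One change separates the two drawings: the group on C3. The ethoxycarbonyl member has an ester joined there through its carbonyl carbon; the cyclobutyl member has a four-membered carbon ring joined there through one ring carbon. The rest of the drawing is shared, and I can go through both at once.

Each reactant is a five-membered ring with one ring oxygen. Going round it: C1, C3, C4, O5, C10, and back to C1. C1 and C10 are neighbouring carbonyl carbons, C1 carrying O6 and C10 carrying O2. C3 and C4 share the ring double bond, and C4 also carries a phenyl group.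

Two bonds break, O5-C10 and C10-C1, and none forms. That takes C10 and O2 out of the ring and opens what remains. C1-C3 rises to a double bond, C3-C4 drops to a single bond, O5-C4 rises to a double bond, and C10-O2 rises to a triple bond.

C3 is in neither broken bond. It is bonded directly to C1, one end of C10-C1, which puts the changed group next to an atom that loses a bond. The bond from C3 to that group is drawn unchanged on both sides.

Each reaction gives two products: carbon monoxide, made of C10 and O2, and an open-chain alpha-oxoketene. In that ketene, C3 holds the changed group, the ketene carbon C1 with O6, and the ketone carbon C4 with O5 and the phenyl group.

Either member's barrier starts from the reactant at its lowest located minimum; the numbers compared are electronic energies at B3LYP-D3(BJ)/def2-SVP; at 1.0 kcal/mol or less a gap counts as too close to call; the energies in both media rest on the geometries optimised in the gas phase.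

In the gas phase the barrier is 31.2 kcal/mol for the ethoxycarbonyl member and 34.2 kcal/mol for the cyclobutyl member; between the two lies a gap of 3.0 kcal/mol, the ethoxycarbonyl member being the lower.

In a conductor-like polarizable continuum model of acetonitrile one finds a barrier of 32.8 kcal/mol for the ethoxycarbonyl member and of 37.1 kcal/mol for the cyclobutyl member; the gap is 4.3 kcal/mol, and the lower barrier is the ethoxycarbonyl member's.

From the gas phase to the conductor-like model of acetonitrile the ethoxycarbonyl member's barrier moves by +1.6 kcal/mol and the cyclobutyl member's by +2.9 kcal/mol; the gap, the cyclobutyl member's barrier less the ethoxycarbonyl member's, goes from +3.0 kcal/mol to +4.3 kcal/mol: a move of 1.3 kcal/mol.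

For the 345 pairs counted in this class, which 238 reactions make up, 3.0 kcal/mol is the median size of a barrier's move and 0.4 kcal/mol that of a gap's; eight of ten gaps move by 0.9 kcal/mol or less; among the 196 pairs with a called gap in the gas phase the order is the same in the conductor-like model of acetonitrile for 183, the other way round for none and too close to call for 13; this pair is among those counted.

For a further pair of this class, carry the gap over from the gas phase to the conductor-like model of acetonitrile unchanged and allow 0.9 kcal/mol, which covers eight cases of ten; the barriers themselves move at least twice as far: 3.0 kcal/mol in the median against 0.4 kcal/mol; none of these numbers says how accurate the continuum model is.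

Here the gap moves by 1.3 kcal/mol and so lies beyond the 0.9 kcal/mol that eight of ten keep; the ethoxycarbonyl member has the lower barrier in the gas phase and in the conductor-like model of acetonitrile alike: the order holds.

How often such an estimate holds was counted on some computed cases of the class; for further cases it may hold less often.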